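`C/[N:9]=[N+:8](\C)[N-:6]C.C1[CH:4]=[CH:1]1>>C[N:9]1[N:8](C)[N:6](C)[C@H:1]2C[C@@H:4]12`

`COC(=O)[N-:6]/[N+:8](C)=[N:9]/C.C1[CH:4]=[CH:1]1>>COC(=O)[N:6]1[N:8](C)[N:9](C)[C@H:4]2C[C@@H:1]12`

Read from left to right, both reactions drawn here are of one class: each is a 1,3-dipolar cycloaddition of an azimine to an alkene.

Same alkene in the methyl member and the methoxycarbonyl member: cyclopropene, a three-membered ring of C1, C4 and a methylene carbon, with C4 and C1 joined by the double bond. Same core in the azimine too: a chain of three nitrogens, N9, N8 and N6, drawn with a double bond N9-N8, a single bond N8-N6, a formal plus on N8 and a formal minus on N6. One methyl group sits on N9 and another on N8. Two bonds form in both reactions: N9-C4 and N6-C1. Nothing is drawn as breaking. N9-N8 drops to a single bond, and C4-C1 drops to a single bond.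

The one change is the group on N6: a methyl group in the methyl member, a methoxycarbonyl group in the methoxycarbonyl member, attached through its carbonyl carbon. It sits directly on a reacting atom, one that takes on a new bond.

Each product is a bicycle: a five-membered ring of N9, N8, N6, C1 and C4, sharing C1 and C4 with the three-membered ring of the alkene. All three ring nitrogens are neutral, and each carries its group: methyl on N9, methyl on N8, and on N6 the group of that member.

Which barrier is the lower is said only for gaps over 1.0 kcal/mol; electronic energy and the gas phase apply to every barrier here; one set of geometries, from B3LYP-D3(BJ)/def2-SVP, serves both levels; the two barriers have the same kind of zero: the separated molecules.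

At M06-2X/def2-TZVP the barrier is 12.6 kcal/mol for the methyl member and 4.2 kcal/mol for the methoxycarbonyl member; the gap is 8.4 kcal/mol, and the lower barrier is the methoxycarbonyl member's.

The methyl member's barrier stands at 12.7 kcal/mol and the methoxycarbonyl member's at 4.4 kcal/mol at ωB97M-V/def2-TZVP; the gap is 8.3 kcal/mol, and the lower barrier is the methoxycarbonyl member's.

The barriers move by +0.1 kcal/mol for the methyl member and by +0.2 kcal/mol for the methoxycarbonyl member between M06-2X/def2-TZVP and ωB97M-V/def2-TZVP; the gap between the two, counted as the methoxycarbonyl member's barrier less the methyl member's, changes from -8.4 kcal/mol to -8.3 kcal/mol, by 0.1 kcal/mol.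

With 210 pairs of 168 reactions of this class counted, the sizes of the moves have these medians: 0.5 kcal/mol for a barrier, 0.2 kcal/mol for a gap; for eight of ten gaps the move is 0.5 kcal/mol or less; the order that is called at M06-2X/def2-TZVP, in 139 pairs, stands at ωB97M-V/def2-TZVP in 128, is turned round in none and is too close to call in 11; this pair is one of those counted.

When a further pair of the class is taken up, the estimate of the gap at ωB97M-V/def2-TZVP is the gap at M06-2X/def2-TZVP, to within 0.5 kcal/mol in eight cases of ten; against a gap's 0.2 kcal/mol, a barrier's own median move is 0.5 kcal/mol: twice as much or more; what is counted is what the change of level does to a pair's gap, not the error of either level.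

This pair's gap moves by 0.1 kcal/mol, within the allowance of 0.5 kcal/mol; and the order stands: the lower barrier is the methoxycarbonyl member's at M06-2X/def2-TZVP and at ωB97M-V/def2-TZVP.

How often such an estimate holds was counted on some computed cases of the class; for further cases it may hold less often.

Each member's transition state is the endo one; the exo paths are not compared here.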